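In the reaction `CC[C:5]#[N+:2][CH2-:3].C[C:9]#[C:4]c1c(F)c(F)c(F)c(F)c1F>>CC[C:5]1=[N:2][CH2:3][C:4](c2c(F)c(F)c(F)c(F)c2F)=[C:9]1C`, the methylene carbon C3 and the ethyl-bearing carbon C5 of `[CH2-:3][N+:2]#[C:5]CC` meet the two alkyne carbons of the second molecule. C4 carries the aryl ring, and C9 carries a methyl group. Two bonds form, C5-C9 and C3-C4, and a five-membered ring closes through C5, N2, C3, C4 and C9. C9-C4 is drawn as a triple bond in the alkyne and as a double bond in the ring, and N2-C5 likewise goes from a triple bond to a double bond.

The second reaction uses the alkyne `C[C:9]#[C:4]c1cccc(C#N)c1` with the same molecule `[CH2-][N+]#CCC`, and the one change is the ring on C4. In the pentafluorophenyl ring, fluorine stands on all five free ring positions, among them the two next to the carbon bound to C4. In the 3-cyanophenyl ring, a single cyano group stands meta to that carbon, and the other four positions hold hydrogen. The varied group thus sits directly on C4, an atom that gains a bond, and next to C9, which gains the other new bond.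

Three questions open here. How high is the barrier in each member? How long are C3-C4 and C5-C9 at each saddle point? Where does each reaction end?

The setting, unless another is named: electronic energy, ωB97M-V/def2-TZVP//B3LYP-D3(BJ)/def2-SVP, the gas phase, with a barrier measured from the complex of the two partners. Going from the pentafluorophenyl member to the 3-cyanophenyl member raises the barrier in electronic energy above the complex of the two partners at ωB97M-V/def2-TZVP//B3LYP-D3(BJ)/def2-SVP in the gas phase by 2.9 kcal/mol, from 11.1 kcal/mol to 14.0 kcal/mol.

The next matter is the pair of new bonds at each saddle point. C3-C4 is the bond on the atom bearing the varied group, and C5-C9 is the bond on its neighbour. For this pair, C5-C9 at the transition state of the pentafluorophenyl member, 2.33 Å, is shorter than C3-C4, 2.65 Å. Turning to the other alkyne, C5-C9 at the transition state of the 3-cyanophenyl member, 2.33 Å, is shorter than C3-C4, 2.63 Å.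

By bond order is meant the Wiberg bond order in the IAO basis, at B3LYP-D3(BJ)/def2-SVP. How far along the path does each saddle point stand? In the calculation, the transition state is early in both members. Set side by side, the two members are about the same in the C5-C9 distance, the C3-C4 distance, the share of its change in bond order that C5-C9 has made and the share of its change in bond order that C3-C4 has made, all at the transition state.

Where does the step end for each alkyne? At the ring products, the reaction energy in electronic energy between the minima at the two ends of the path at ωB97M-V/def2-TZVP//B3LYP-D3(BJ)/def2-SVP in the gas phase for the 3-cyanophenyl member, -89.2 kcal/mol, is higher than that for the pentafluorophenyl member, -92.4 kcal/mol.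

A second pair of barriers closes the comparison. The pentafluorophenyl alkyne has a 9.2 kcal/mol barrier in electronic energy above the complex of the two partners at B3LYP-D3(BJ)/def2-SVP in the gas phase for the pentafluorophenyl member. The 3-cyanophenyl alkyne has a 12.2 kcal/mol barrier in electronic energy above the complex of the two partners at B3LYP-D3(BJ)/def2-SVP in the gas phase for the 3-cyanophenyl member.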